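What barrier does the calculation give for the step `Br[C:9](=[CH2:6])[CH:3]=[O:8].CO[C:7](OC)=[CH2:4]>>CO[C:7]1(OC)[CH2:6][C:9](Br)=[CH:3][O:8][CH2:4]1`, and what is to be allowed for on a next step of its class?

In `Br[C:9](=[CH2:6])[CH:3]=[O:8]` a bromine atom sits on C9. The same carbon is joined by a double bond to the methylene end C6 and by a single bond to C3, the carbon of an aldehyde group, which bears one hydrogen and whose oxygen is O8. In `CO[C:7](OC)=[CH2:4]` two methoxy groups sit on C7, and C7 is joined by a double bond to the methylene end C4, which bears two hydrogens and no other group. The step drawn here, read from left to right, is a hetero-Diels-Alder reaction of a heterodiene with an alkene. The four atoms C6, C9, C3 and O8 make up the heterodiene, with C6 and O8 as its ends, and C7 and C4 make up the alkene. Two bonds form: C6-C7 joins the methylene end of the heterodiene to the carbon with the two methoxy groups, and O8-C4 joins the aldehyde oxygen to the methylene end of the alkene. In the same step, C6-C9 drops to a single bond, C3-O8 drops to a single bond, C7-C4 drops to a single bond, and C9-C3 rises to a double bond. The drawn bonds to bromine, to the methoxy oxygens and to hydrogen stay as they are. The product has a new six-membered ring of five carbon atoms and one oxygen atom, with the bromine still on C9 and both methoxy groups still on C7.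

Barriers from the separated molecules, in electronic energy, in the gas phase, on geometries optimised at B3LYP-D3(BJ)/def2-SVP. The barrier of this step: 36.2 kcal/mol at B3LYP/def2-SVP; 27.2 kcal/mol at B3LYP-D3(BJ)/def2-SVP; the move, -9.0 kcal/mol. In its class, 153 steps computed alike, the same change comes to -7.4 kcal/mol in the median and to between -8.5 kcal/mol and -6.5 kcal/mol in eight of ten: this step lies under the lower end of that span. For a next step of this class computed alike: add the class's median to the barrier at B3LYP/def2-SVP and allow for 1.1 kcal/mol: so near the sum came to the barrier at B3LYP-D3(BJ)/def2-SVP in eight of ten or more of these steps. Tried on this step: 28.8 kcal/mol expected, 27.2 kcal/mol found at B3LYP-D3(BJ)/def2-SVP: off by 1.6 kcal/mol, outside the allowance. This step's barrier is better taken from ωB97M-V/def2-TZVP, which on the same geometries gives 35.9 kcal/mol.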